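`[CH:7]#[N+:6][O-:5].O=C(Oc1ccccc1)[CH:9]=[CH2:8]`

I start with the ring of five reacting atoms at the saddle point: O5, N6, C7, C8, C9. Three of them come from `[CH:7]#[N+:6][O-:5]`. There O5 carries the negative formal charge, N6 the positive one, and C7 is the end carbon with one hydrogen. Two of them come from `O=C(Oc1ccccc1)[CH:9]=[CH2:8]`. C8 is the methylene end of the alkene. C9 is the carbon that bears the phenyl ester group.

I commit to the bonds now. C7-C8 forms. O5-C9 forms. That joins both ends of one molecule to both carbons of the alkene, so a ring closes. What happens inside the two molecules? C7-N6 is drawn triple in the starting material and double in the product. C8-C9 drops to a single bond. The formal charges on O5 and N6 are gone in the product. What I end with is `O=C(Oc1ccccc1)[C@H:9]1[O:5][N:6]=[CH:7][CH2:8]1`, with the ester group on the carbon next to the ring oxygen. In the transition state found, the ester carbonyl group is s-cis to the reacting C8-C9 double bond.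

Now I need energies, and I fix the convention at this point: the level is B3LYP-D3(BJ)/def2-SVP in the gas phase and the energies are given in electronic energy, unless something else is named; a barrier is counted from the separated molecules. The saddle point and the minima on both sides were optimised at that level. Every other level is a single point on those structures.

My questions are these. What does a change of level do to the barrier of this step? Which way does each shift go, and by how much? I give no answer of my own and take the levels one at a time.

I stay with the geometry's own level and exchange only the basis set: going from B3LYP-D3(BJ)/def2-SVP to B3LYP-D3(BJ)/def2-TZVP//B3LYP-D3(BJ)/def2-SVP, in electronic energy in the gas phase, raises the barrier, counted from the separated molecules, by 2.0 kcal/mol. Next comes the level with the Pople basis set: going from B3LYP-D3(BJ)/def2-SVP to B3LYP/6-31G(d)//B3LYP-D3(BJ)/def2-SVP, in electronic energy in the gas phase, raises the barrier, counted from the separated molecules, by 3.7 kcal/mol (this shift includes the effect of dropping the dispersion correction). Then I change to the range-separated level, beginning with the basis set of the geometry: going from B3LYP-D3(BJ)/def2-SVP to ωB97X-D/def2-SVP//B3LYP-D3(BJ)/def2-SVP, in electronic energy in the gas phase, raises the barrier, counted from the separated molecules, by 3.8 kcal/mol. The final shift belongs to the same family with the other basis set: going from B3LYP-D3(BJ)/def2-SVP to ωB97X-D/6-311+G(d,p)//B3LYP-D3(BJ)/def2-SVP, in electronic energy in the gas phase, raises the barrier, counted from the separated molecules, by 4.8 kcal/mol.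

That settles the shifts. How high is the barrier itself at each level? For the starting point the calculation finds a 6.2 kcal/mol barrier in electronic energy above the separated molecules at B3LYP-D3(BJ)/def2-SVP in the gas phase. The triple-zeta single point yields an 8.3 kcal/mol barrier in electronic energy above the separated molecules at B3LYP-D3(BJ)/def2-TZVP//B3LYP-D3(BJ)/def2-SVP in the gas phase. The next single point comes out as a 10.0 kcal/mol barrier in electronic energy above the separated molecules at B3LYP/6-31G(d)//B3LYP-D3(BJ)/def2-SVP in the gas phase. Then I have a 10.0 kcal/mol barrier in electronic energy above the separated molecules at ωB97X-D/def2-SVP//B3LYP-D3(BJ)/def2-SVP in the gas phase. I close the list with an 11.0 kcal/mol barrier in electronic energy above the separated molecules at ωB97X-D/6-311+G(d,p)//B3LYP-D3(BJ)/def2-SVP in the gas phase.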